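Take the labelled reaction `Cl[C:1]1=[CH:3][C@H:5](c2ccccc2)[N:9]=[N:2][CH2:6]1>>Cl[C:1](/[CH:3]=[CH:5]\c1ccccc1)=[CH2:6].[N:9]#[N:2]` and start with the bonds: C5-N9 and C6-N2 have to be broken, and those two are the only bonds that break outright.

The step drawn here, read from left to right, is a retro-Diels-Alder loss of dinitrogen from a 3,6-dihydropyridazine to a diene.

The reactant, `Cl[C:1]1=[CH:3][C@H:5](c2ccccc2)[N:9]=[N:2][CH2:6]1`, is a six-membered ring of four carbons and two nitrogens. Going round it by label, the ring runs C1, C3, C5, N9, N2, C6 and back to C1. As drawn it holds two double bonds, one between C1 and C3 and one between N2 and N9. The two nitrogens stand side by side in the ring, and each is tied to the carbon part by one single bond: N9 to C5, N2 to C6.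

Now the groups at these atoms. C5 is a reacting carbon on a breaking bond, and it carries the phenyl group and one hydrogen; it is also the stereocentre of the ring. C6, the carbon on the other breaking bond, is a methylene with two hydrogens and no other group. The chlorine atom stands on C1, which is bonded directly to C6. C3 bears one hydrogen and lies between C1 and C5, and so the chlorine stands two bonds away from C5.

The products are two molecules. One is dinitrogen, `[N:9]#[N:2]`, made of N2 and N9, whose double bond has become a triple bond. The other is the open-chain diene `[CH2:6]=[C:1](Cl)/[CH:3]=[CH:5]\c1ccccc1`, whose four chain carbons run C6, C1, C3, C5. In the carbon chain, C5-C3 rises to a double bond and C1-C6 rises to a double bond, while C3-C1 drops to a single bond. C6 is now a methylene end, C1 is a carbon of the diene bearing chlorine, and C5 is the other end, bearing the phenyl group. The double bond between C3 and C5 is drawn cis, with C1 and the phenyl group on the same side, and C5 is a stereocentre no longer. Every hydrogen stays on its carbon, the chlorine stays on C1 and the phenyl group stays on C5.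

Counted from the minimum at the reactant end of the path, the energies are electronic, at B3LYP-D3(BJ)/def2-SVP in the gas phase; how far a bond has come is measured by the share made of its change in Wiberg bond order from end to end of the path. The step has a barrier of 9.5 kcal/mol and a reaction energy of -34.0 kcal/mol. At the saddle point C5-N9 measures 1.95 Å (bond order 0.50) and C6-N2 measures 1.72 Å (bond order 0.67). 38%: so far, on the mean, the two breaking bonds have come at the saddle point; over 274 steps of the class, computed alike, the median is 38%, and the middle eight tenths run from 35% to 41%: this step lies inside that span. Of these steps the half with a reaction energy of -31.5 kcal/mol or under has its saddle points at a median of 38%, the other half at 39%: within a point of each other: in this class the two halves do not part; this step is of the more downhill half. Its class beside two others computed alike, in the order of their median reaction energies; each gives that median and the median of how far the bonds have come at the saddle points: this step's own class, 274 steps: -31.5 kcal/mol, 38%; 614 steps of the kind a hetero-Diels-Alder reaction of a diene with a heterodienophile: -15.4 kcal/mol, 43%; 34 steps of the kind a [2+2] cycloreversion of a beta-lactam to an alkene and an isocyanate: +13.8 kcal/mol, 66%. On a next step of this step's class allow for 3 points to either side of the class's median: eight of ten or more of its steps lie within that.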